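Which bonds change, and between which atoms, in the step `c1ccc(C[S@@:1]([CH2:4][CH:3]=[CH2:9])=[O:7])cc1>>c1ccc(C[S:1][O:7][CH2:9][CH:3]=[CH2:4])cc1`, and how high is its barrier?

Sulfur S1 carries three groups as drawn: a benzyl group through its methylene carbon, the oxygen O7 on a double bond, and an allyl chain through C4. That chain runs from the methylene carbon C4 to the methine carbon C3 and on to the terminal methylene carbon C9, with its double bond between C3 and C9. Each of C4 and C9 bears two hydrogens, and C3 bears one. The phenyl ring is joined to S1 through the benzylic methylene carbon, and none of its bonds changes. S1 has a defined configuration in the drawing of the reactant, and both molecules are neutral as drawn, with no formal charge on any atom.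

The step drawn here, read from left to right, is a [2,3]-sigmatropic rearrangement of an allylic sulfoxide or selenoxide (the Mislow-Evans type).

One bond forms, C9-O7, and it joins the oxygen to the terminal carbon of the allyl chain. One bond breaks, C4-S1, and it parts the chain from sulfur at its other end. C3-C4 rises to a double bond, C9-C3 drops to a single bond, and S1-O7 drops to a single bond. At the saddle point the reacting atoms S1, O7, C9, C3 and C4 form a ring of five atoms. New in the product `[CH2:4]=[CH:3][CH2:9][O:7][S:1]Cc1ccccc1` is the link through oxygen: S1 bears the benzyl group and O7, with no configuration drawn at sulfur, O7 bears the allyl chain through C9, and the chain ends in a double bond between C3 and C4.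

Gas phase, electronic energies, barriers from the reactant at its lowest located minimum; the geometries come from B3LYP-D3(BJ)/def2-SVP. At M06-2X/def2-TZVP this step's barrier is 26.3 kcal/mol, at ωB97M-V/def2-TZVP 27.1 kcal/mol: a move by +0.8 kcal/mol. Eight of ten of the 99 steps of its class computed alike show a move between -0.2 kcal/mol and +1.0 kcal/mol, with a median of +0.4 kcal/mol: this step lies inside that span. A small median move, +0.4 kcal/mol: what counts on a next step of this class computed alike is the allowance, 0.6 kcal/mol around the barrier at M06-2X/def2-TZVP with the median added: it held in eight of ten or more of these steps. On this step itself 26.3 kcal/mol with the median added gives 26.7 kcal/mol, 0.4 kcal/mol from the 27.1 kcal/mol at ωB97M-V/def2-TZVP: within that allowance; without the median added the miss is 0.8 kcal/mol; this step is one of the 99 steps counted.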